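`CC[C:8](C)=[N+:7]=[N-:5].COC[N:9]=[CH2:2]`

An ethyl group and a methyl group sit on C8 of the diazo compound `CC[C:8](C)=[N+:7]=[N-:5]`, whose chain runs from C8 through N7, formally positive, to N5, formally negative. The imine `COC[N:9]=[CH2:2]` carries a methoxymethyl group on N9, and its other reacting atom, C2, is a methylene end with two hydrogens. The product is `CC[C@:8]1(C)[N:7]=[N:5][N:9](COC)[CH2:2]1`. The step drawn here, read from left to right, is a 1,3-dipolar cycloaddition of a diazo compound to an imine. Two bonds are new on the product side: C8-C2 forms between the two carbons, and N5-N9 forms between the terminal nitrogen of the diazo unit and the imine nitrogen. C8-N7 drops to a single bond, and C2-N9 drops to a single bond. The product is a neutral ring of five atoms, with N7, N5 and N9 in a row and C2 and C8 closing the other side; the ring's double bond lies between N7 and N5, and neither formal charge remains. N9 has three single bonds, to N5, to C2 and to the methoxymethyl group. C8 has four different neighbours, the ethyl group, the methyl group, N7 and C2, and the product is drawn as one enantiomer at that centre. The energies are electronic, in the gas phase; a reaction energy is the difference between the separate, relaxed molecules of the two sides; both levels are run on one set of geometries, from B3LYP-D3(BJ)/def2-SVP. At B3LYP-D3(BJ)/def2-SVP this step's reaction energy is -34.6 kcal/mol; at B3LYP-D3(BJ)/def2-TZVP it is -28.5 kcal/mol; the shift is +6.1 kcal/mol. For this class (68 counted steps), the same change of level shifts the reaction energy by +6.8 kcal/mol in the median, by +5.6 kcal/mol to +8.4 kcal/mol in eight of ten; this step, one of those counted, lies inside that span. For a further step of this class, add 6.8 kcal/mol to its reaction energy at B3LYP-D3(BJ)/def2-SVP to estimate the one at B3LYP-D3(BJ)/def2-TZVP, give or take 1.6 kcal/mol, as far as that span reaches from the median; it is the shift's spread that the margin measures: how near either level comes to the true value is another matter. Applied to this step, the rule turns -34.6 kcal/mol into -27.8 kcal/mol (plus 6.8 kcal/mol), where B3LYP-D3(BJ)/def2-TZVP gives -28.5 kcal/mol, 0.7 kcal/mol away, inside the margin. This step's reaction energy is better taken from ωB97M-V/def2-TZVP, which on the same geometries gives -37.9 kcal/mol.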